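Which bonds change in the step `CCOc1c([C@H:8]2NC(NC(=O)OC)=NC2)cccc1.c1cc2C([N:7]([O:3])C(=O)c2cc1)=O>>CCOc1ccccc1[C:8]1CN=C(N1)NC(=O)OC.c1cccc2C([N:7](C(c12)=O)[OH:3])=O`, what does its transition state look like, and how high is its barrier?

The bond C8-H8 has to break and the bond H8-O3 has to form. Read left to right, the step is a hydrogen atom transfer to the phthalimide N-oxyl radical. In the reactants O3 is drawn as the radical centre. In the products C8 bears no hydrogen and is drawn as the radical centre, while O3 carries the former H8 as a hydroxyl group on N7.

Which groups stand next to these atoms? The substrate contains a five-membered ring with two nitrogens. C8 is a member of that ring, bonded to its methylene carbon and to a ring nitrogen that bears a hydrogen. C8 also carries a benzene ring, which has an ethoxy group on the atom next to the point of attachment. The ring carbon between the two ring nitrogens bears a methyl carbamate group through an exocyclic nitrogen. In the phthalimide oxyl, O3 is bonded to N7, and N7 is bonded to two carbonyl carbons. That partner has a five-membered imide ring fused to a benzene ring.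

How long are the two bonds to H8 at the transition state? The measures on either side of it are C8-H8 at 1.09 Å at the path's reactant end and H8-O3 at 0.98 Å at the product end of the path. The transition state shows lengths of 1.36 Å for H8-O3 and 1.25 Å for C8-H8 at the saddle.

N7-O3 is drawn as a single bond on both sides. What length does it have in each structure? The optimised structures have N7-O3 at 1.25 Å at the path's reactant end, N7-O3 at 1.31 Å at the transition state and N7-O3 at 1.36 Å at the end of the path.

Now the energies. For these, barriers count from the complex of the two partners, in gas-phase electronic energy. The source of geometries and energies is OrbMol v2, a neural network potential. The potential imitates ωB97M-V with def2-TZVPD. A small network trained on related steps at the potential's target DFT level corrected each electronic energy. How high is the step, and where does it finish? This step has a barrier that comes to 15.4 kcal/mol. Its balance is a -2.6 kcal/mol reaction energy between the minima at either end, with the products together as one complex. One arrangement and conformer of the partners was followed, and a lower one may exist. Zero-point energy is not part of the electronic energies, while a hydrogen moves in this step. Not drawn is a hydrogen bond at the end, from the former H8 to a bridging oxygen. A hydrogen bond that is not drawn joins a hydrogen on nitrogen that stays on its atom to a carbonyl oxygen (two bonds from N7) at all three points.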